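Take the drawing in front of you: `CC/[C:8](=[N:4]\C)[O:1][c:9]1ccccc1>>CC[C:8]([N:4](C)[c:9]1ccccc1)=[O:1]`. As drawn, from left to right, this step is a Chapman rearrangement. What sits on the reacting atoms at the start? The reactant is an imidate, and you read it from its central carbon: C8 carries an ethyl group, a double bond to N4 and a single bond to O1. N4 has a methyl group as its other partner. O1 links C8 to C9, and C9 is a carbon of an unsubstituted phenyl ring, joined to two ring neighbours and bearing no hydrogen. Which bonds must change? C9-N4 forms and C9-O1 breaks, and with that C9 passes from O1 to N4. Inside the chain of O1, C8 and N4, O1-C8 rises to a double bond and C8-N4 drops to a single bond. What do you have at the end? An amide, in which O1 is the carbonyl oxygen and N4 is a nitrogen with three carbon partners: C8, its methyl carbon and C9. A solvent model enters by single points alone, on the geometries optimised in the gas phase; the barriers told here are electronic energies, all at B3LYP-D3(BJ)/def2-SVP; as its zero a barrier has the reactant at its lowest located minimum. For this step the calculation gives a barrier of 40.5 kcal/mol in the gas phase and of 38.3 kcal/mol in a conductor-like polarizable continuum model of acetonitrile; that makes a shift of -2.2 kcal/mol. Taking the 151 counted steps of the class together, eight of ten shifts lie from -3.5 kcal/mol to -1.1 kcal/mol, around a median of -2.1 kcal/mol; this step is one of the counted; it lies within that span. As for a further step of this class, to get the barrier in the conductor-like model of acetonitrile, take 2.1 kcal/mol off the one in the gas phase; the margin on that is 1.4 kcal/mol, the span's greatest distance from the median; the margin speaks of the shift alone and leaves open whether the continuum model is right; with 1.4 kcal/mol of margin on 2.1 kcal/mol, eight cases of ten share the sign of the shift, while its size runs from -3.5 kcal/mol to -1.1 kcal/mol. On the present step 40.5 kcal/mol less 2.1 kcal/mol comes out at 38.4 kcal/mol; in the conductor-like model of acetonitrile the calculation finds 38.3 kcal/mol; the gap, 0.1 kcal/mol, lies inside the margin; the barrier in the gas phase, left as it is, lies 2.2 kcal/mol from the value computed in the conductor-like model of acetonitrile.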